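Look at boron and nitrogen in this reaction, and at the groups each one carries: `F[B-:2](F)([CH2:5][CH:9]=[CH2:7])[N+:6](C1CCCC1)=[CH2:4]>>F[B:2](F)[N:6](C1CCCC1)[CH2:4][CH2:7][CH:9]=[CH2:5]`. The step drawn here, read from left to right, is a transfer of the allyl group from boron to the imine carbon within the adduct of an allylborane with an imine, over a ring of six, giving an aminoborane. What sits on the reacting atoms? Boron B2 bears two fluorines, the formal negative charge, and the allyl chain, joined through its methylene carbon C5. From C5 you walk to C9, which is double-bonded to the methylene end C7. The fourth bond at B2 goes to N6, and N6 bears the formal positive charge, a cyclopentyl group and a double bond to C4, another methylene end. Which bonds change? C7-C4 forms and C5-B2 breaks. C7-C9 drops to a single bond, C9-C5 rises to a double bond, and N6-C4 drops to a single bond. At the saddle point B2, C5, C9, C7, C4 and N6 form a ring of six atoms, in a boat. And what is new in the product? The chain on N6 now runs C4, C7, C9, C5, with a terminal double bond, while B2 has three bonds and neither B2 nor N6 bears a formal charge. Gas phase, electronic energies, barriers from the reactant at its lowest located minimum; the geometries come from B3LYP-D3(BJ)/def2-SVP. 17.0 kcal/mol at M06-2X/def2-TZVP, 18.4 kcal/mol at ωB97M-V/def2-TZVP: this step's barrier moves by +1.4 kcal/mol between the two. In its class the 192 steps computed alike have a median move of +0.9 kcal/mol; eight of ten moves range from +0.5 kcal/mol to +1.2 kcal/mol: this step lies over the upper end of that span. The barrier at ωB97M-V/def2-TZVP of a next step computed alike is estimated by its barrier at M06-2X/def2-TZVP with the class's median added, give or take 0.4 kcal/mol: no fewer than eight of ten counted steps lay within the allowance. If nothing is added, this step's barrier at M06-2X/def2-TZVP is 1.4 kcal/mol off the one at ωB97M-V/def2-TZVP; the sum with the median is 17.9 kcal/mol, 0.5 kcal/mol the distance left: outside the allowance. This step is itself among the 192 steps counted.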